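`C1COC([CH2:7][OH:1])O1.C1CC1[N:3]=[CH2:2]`

Read the drawing first. On the left, C7 carries the hydroxyl oxygen O1, with H1 on it, and also H7; C7 hangs on a five-membered ring that holds two oxygens. The partner has C2 as a methylene end, double-bonded to N3, and N3 carries a cyclopropyl ring. The whole step as drawn: `C1COC([CH2:7][OH:1])O1.C1CC1[N:3]=[CH2:2]>>C1COC([CH:7]=[O:1])O1.C1CC1[NH:3][CH3:2]`.

The step drawn here, read from left to right, is an uncatalysed transfer of two hydrogens from an alcohol to an imine.

Two bonds form, H7-C2 and H1-N3, and two break, H7-C7 and O1-H1. C7-O1 rises to a double bond and C2-N3 drops to a single bond. H7 moves from C7 to C2, and H1 moves from O1 to N3.

The forecaster reasoned that with no catalyst and no charged intermediate available the two hydrogens should move through one transition state. It expected a single stage and no pause on the far side. The forecaster judged the two transfers to be unequal. The proton on O1 should move to N3 cheaply, helped, the forecaster mistakenly thought, by negative charge growing on O1 as H7 leaves C7; in fact hydride loss from C7 draws electron density away from O1, and negative charge on O1 would hold the proton back. The forecaster thought the passage of H7 from C7 to C2 would be the heavy event. It reasoned that the strong H7-C7 bond would have to break and that a new bond would form at a modestly electrophilic C2. The two oxygens on the ring carbon next to C7 should make H7 less willing to leave. The forecaster concluded that the proton motion would run ahead of the hydride along the path. It expected the saddle near the middle of the path. The barrier should be that of an uncatalysed hydride passage from a deactivated donor to an unactivated imine carbon.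

Now the path itself. By bond order is meant the Wiberg bond order in the IAO basis. Unless something else is named, barriers are counted from the complex of the two partners and given in electronic energy, in the gas phase, at B3LYP-D3(BJ)/def2-SVP.

Where does the transition state lie? 42% of the stretch of the path in which the bonds change lies before the transition state. At the transition state the atoms to watch are H1 and H7. Once 42% of the stretch of the path in which the bonds change lies behind, the electronic energy at B3LYP-D3(BJ)/def2-SVP in the gas phase has come to 33.6 kcal/mol above the complex of the two partners; H7-C2 measures 1.53 Å (bond order 0.33), H1-N3 measures 1.13 Å (0.62), H7-C7 measures 1.27 Å (0.59), O1-H1 measures 1.39 Å (0.27). At the transition state, H1-N3 is further along than H7-C2. The blind forecast that the transition state would be central holds: early or late is judged here by the bond orders: on average the four forming and breaking bonds have come 50% of their way at the transition state (early under 40%, late over 60%), which makes it central; the place on the way, in per cent of the stretch, is a second measure.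

The height of the saddle comes out as a barrier of 39.1 kcal/mol at ωB97M-V/def2-TZVP//B3LYP-D3(BJ)/def2-SVP in the gas phase, in electronic energy, above the complex of the two partners. Next to it stands a barrier of 33.6 kcal/mol at B3LYP-D3(BJ)/def2-SVP in the gas phase, in electronic energy, above the complex of the two partners. The blind forecast of 33.0 kcal/mol for the barrier in electronic energy above the complex of the two partners at B3LYP-D3(BJ)/def2-SVP in the gas phase was 0.6 kcal/mol too low, which counts as a hit.

Do the bonds change together or one after the other? The blind forecast that H1-N3 would change before H7-C2 along the path has the numbers leaning in its favour: they put H1-N3 ahead, though not by enough on every measure for a firm call. On the forming side, H1-N3 has made half of its change by 35% of the stretch of the path in which the bonds change, and H7-C2 has made half of its change by 51% of that stretch. As for the shape of the path, the blind forecast that the path would run in one stage holds: along the path the bonds change in one stage.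

Then back to H7-C7 and O1-H1. Once 95% of the stretch of the path in which the bonds change lies behind, the electronic energy at B3LYP-D3(BJ)/def2-SVP in the gas phase has come to 14.8 kcal/mol above the complex of the two partners; H7-C2 measures 1.13 Å (bond order 0.87), H1-N3 measures 1.02 Å (0.85), H7-C7 measures 1.93 Å (0.06), O1-H1 measures 1.80 Å (0.05). At 95% of that stretch the path is not yet at its end: the energy there lies 8.3 kcal/mol above the minimum at the product end of the path. The calculation gives a reaction energy of 6.5 kcal/mol at B3LYP-D3(BJ)/def2-SVP in the gas phase, in electronic energy, between the minima at the two ends of the path.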